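The bonds first, in this step: `C[C:5](c1nnn2c1NCC2)=[O:4].[FeH2:1]<-1<-2(<-[C-]#[O+])<-[NH:7](CC[P:8]1(C)C)CC[P:9]2(C)C>>C[C@@H:5](c1nnn2c1NCC2)[O-:4].[FeH+:1]<-1<-2(<-[C-]#[O+])<-[NH:7](CC[P:8]2(C)C)CC[P:9]1(C)C`. By the drawing, C5-H1a forms, and Fe1-H1a breaks. As drawn, the step is a hydride transfer from iron to a carbonyl carbon, which gives an ion pair. In the starting complex Fe1 carries carbon monoxide and an amine pincer with two dimethylphosphino arms. Structures and energies were computed with OrbMol v2, which is a neural network potential. The two drawn molecules make up a single complex at the start. This is a single step of the cycle, from a complex treated as formed. Fe1 also holds H1b and H1a as hydrides, N7 carries H7, and C5 sits in a ketone with a methyl group and a triazole ring fused to a second ring that holds an amine.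

The forecaster saw the drawing, the kind of step, the method and a note on the starting form, and no number. The forecaster took the iron for a neutral low-spin dihydride, with H1a and H1b likely opposite each other, each hydride loosening the other, and it judged Fe1-H1a weak and strongly hydridic. It judged that the electron-rich phosphine arms added to that push, and that the lone carbon monoxide only partly offset it. It saw N7-H7 well placed to hold O4 by a hydrogen bond, ever more firmly as charge built on oxygen, and no ligand had to leave first, which pointed to a modest barrier. It judged the ketone only moderately electrophilic, for all its electron-poor triazole nitrogens, and reasoned that the ring amine donated into the ring, that the carbonyl was conjugated, and that this pushed the barrier up a little. Charge separation in the gas phase looked costly, yet it reckoned that the alkoxide would stay tied to the cationic iron fragment, that H1b would support the open site, and that trading a carbon-oxygen pi bond and a weak iron-hydride bond for a carbon-hydrogen bond would roughly pay the bill, leaving the step slightly uphill. With the two ends near in energy, it placed the saddle point fairly central, somewhat early given the reactive hydride, with C5-H1a still long and Fe1-H1a only modestly stretched.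

OrbMol v2 was fitted to ωB97M-V/def2-TZVPD; a small network trained at that level on like steps corrected its electronic energies. All three points were computed with paired spins, as a singlet. Barriers are counted from the first minimum, as gas-phase electronic energy. Iron hands over H1a across a 9.0 kcal/mol barrier. One arrangement and conformer of the partners was followed, and a lower one may exist. The step ends 3.9 kcal/mol above its start. From the finish, H1a faces a return barrier of 5.1 kcal/mol. Electronic energies include no zero-point energy, and a hydrogen moves in this step.

C5-H1a measures 1.62 Å at the top, and Fe1-H1a is 1.67 Å at the top. O4···H7 measures 1.72 Å at the top, and N7-H7 stands at 1.04 Å at the top. O4-C5 is 1.27 Å at the top, and Fe1-H1b measures 1.54 Å at the top. Fe1-N7 comes to 2.06 Å at the top, and Fe1-P8 stands at 2.18 Å at the top. Fe1-P9 stands at 2.18 Å at the top. No bond lengths are given for the start and the end, as too few were checked. The step ends at an ion pair, in which O4 is held by H7 on N7, and at the end H1a still bridges to Fe1, though no bond is drawn.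

On energy, the guess for the barrier, 10.0 kcal/mol, proved 1.0 kcal/mol too high, and the guess for end minus start, 2.0 kcal/mol, turned out 1.9 kcal/mol too low. On geometry, the guess of 1.60 Å for C5-H1a in the transition state turned out 0.02 Å too short, and the guess for Fe1-H1a in the transition structure, 1.68 Å, came out 0.01 Å too long.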